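Notes to self on what "the barrier" means for `CO[C:5]([O:4][C@H:9](C)[CH:1]=[CH2:7])=[CH2:6]>>CO[C:5](=[O:4])[CH2:6][CH2:7]/[CH:1]=[CH:9]\C`. Reading the reactant `[CH2:7]=[CH:1][C@@H:9](C)[O:4][C:5](=[CH2:6])OC` as drawn: C5 carries a methoxy group, the ether oxygen O4 and the terminal methylene C6. C9 carries a methyl group and the vinyl unit made of C1 and C7. In the step C6-C7 forms and O4-C9 breaks. C5-O4 rises to a double bond and C9-C1 rises to a double bond. C6-C5 drops to a single bond and C1-C7 drops to a single bond. The reacting atoms make a ring of six atoms at the transition state, in boat shape.

The forecaster reasoned that the methoxy group on C5 and the methyl group on C9 should each bring the barrier down. It reasoned that the boat shape should cost extra against a chair. The forecaster expected a strongly negative reaction energy, since it thought that a weak double bond and a weak ether bond would be traded for an ester carbonyl and a new carbon-carbon single bond. It thought the internal alkene would add some stabilisation, and that the cis geometry would give part of it back.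

Convention for my energies: unless something else is named, an energy here is an electronic energy at ωB97M-V/def2-TZVP on geometries from B3LYP-D3(BJ)/def2-SVP in the gas phase, and a barrier is counted from the reactant at its lowest located minimum. On those terms the saddle point has a 27.1 kcal/mol barrier in electronic energy above the reactant at its lowest located minimum at ωB97M-V/def2-TZVP//B3LYP-D3(BJ)/def2-SVP in the gas phase. The blind forecast of 28.0 kcal/mol for the barrier in electronic energy above the reactant at its lowest located minimum at ωB97M-V/def2-TZVP//B3LYP-D3(BJ)/def2-SVP in the gas phase was 0.9 kcal/mol too high, which counts as a hit. For the energy of the whole step, the blind forecast of -27.0 kcal/mol for the reaction energy in electronic energy between the separate, relaxed molecules of the two sides at ωB97M-V/def2-TZVP//B3LYP-D3(BJ)/def2-SVP in the gas phase was 8.6 kcal/mol too high.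

Now the kinds of energy. With zero-point energy there is a 25.7 kcal/mol barrier in electronic energy with zero-point energy above the reactant at its lowest located minimum at ωB97M-V/def2-TZVP//B3LYP-D3(BJ)/def2-SVP in the gas phase. Next comes a 25.5 kcal/mol barrier in enthalpy above the reactant at its lowest located minimum at ωB97M-V/def2-TZVP//B3LYP-D3(BJ)/def2-SVP in the gas phase. Then comes a 26.4 kcal/mol barrier in free energy (harmonic, 1 atm) above the reactant at its lowest located minimum at ωB97M-V/def2-TZVP//B3LYP-D3(BJ)/def2-SVP in the gas phase. Low modes after Grimme means that each vibration's entropy lies between that of a harmonic oscillator and that of a free rotor, closer to the rotor the softer the vibration, while zero-point energy and enthalpy stay harmonic. That treatment yields a 26.0 kcal/mol barrier in free energy (low modes after Grimme, 1 atm) above the reactant at its lowest located minimum at ωB97M-V/def2-TZVP//B3LYP-D3(BJ)/def2-SVP in the gas phase. At the other standard state I note a 26.0 kcal/mol barrier in free energy (low modes after Grimme, 1 M) above the reactant at its lowest located minimum at ωB97M-V/def2-TZVP//B3LYP-D3(BJ)/def2-SVP in the gas phase.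

Other levels: keeping the structures of the saddle point and of the minima on both sides as B3LYP-D3(BJ)/def2-SVP gave them, the barrier in electronic energy above the reactant at its lowest located minimum in the gas phase is 21.2 kcal/mol at B3LYP-D3(BJ)/def2-SVP, 28.0 kcal/mol at M06-2X/6-31G(d), 24.4 kcal/mol at PBE0-D3(BJ)/def2-SVP, 27.7 kcal/mol at ωB97X-D/def2-SVP and 27.1 kcal/mol at ωB97M-V/def2-TZVP. Against the geometry's own level, set against B3LYP-D3(BJ)/def2-SVP, M06-2X/6-31G(d)//B3LYP-D3(BJ)/def2-SVP raises the barrier, counted from the reactant at its lowest located minimum, by 6.8 kcal/mol, both in electronic energy in the gas phase. Likewise, set against B3LYP-D3(BJ)/def2-SVP, PBE0-D3(BJ)/def2-SVP//B3LYP-D3(BJ)/def2-SVP raises the barrier, counted from the reactant at its lowest located minimum, by 3.2 kcal/mol, both in electronic energy in the gas phase. Also, set against B3LYP-D3(BJ)/def2-SVP, ωB97X-D/def2-SVP//B3LYP-D3(BJ)/def2-SVP raises the barrier, counted from the reactant at its lowest located minimum, by 6.5 kcal/mol, both in electronic energy in the gas phase.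

Solvent models: going from the gas phase to the SMD (solvation model based on density) continuum model of toluene at B3LYP-D3(BJ)/def2-SVP, in electronic energy, moves the barrier, counted from the reactant at its lowest located minimum, by 0.6 kcal/mol, which counts as about the same. For acetonitrile, going from the gas phase to the SMD (solvation model based on density) continuum model of acetonitrile at B3LYP-D3(BJ)/def2-SVP, in electronic energy, moves the barrier, counted from the reactant at its lowest located minimum, by 0.7 kcal/mol, which counts as about the same.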